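`[N-:5]=[N+:9]=[O:1].C=CC[CH:8]=[CH2:7]`

Five reacting atoms make up the ring in which the bonds change: O1, N9, N5, C7 and C8. The reaction as drawn is `[N-:5]=[N+:9]=[O:1].C=CC[CH:8]=[CH2:7]>>C=CC[C@@H:8]1[O:1][N:9]=[N:5][CH2:7]1`. One molecule is nitrous oxide, a chain of three atoms with N9 in the middle. N9 carries the drawn positive charge, the end atom N5 carries the negative charge, and O1 stands at the other end. The other molecule is a chain of five carbons with a double bond at each end and one methylene group between those double bonds. The double bond that reacts is C8-C7. C7 is a bare methylene end, and C8 bears one hydrogen and an allyl group. O1 bonds to C8, so O1-C8 forms, and N5 bonds to C7, so N5-C7 forms. C8-C7 drops to a single bond, and O1-N9 drops to a single bond. The new product ring has five atoms and carries no formal charges, with C8 now bearing O1 and C7 now bearing N5.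

A card (a summary in numbers, counted over reactions of one class) of this reaction's class rests on 32 reactions that we have computed ourselves; each is, as drawn, a 1,3-dipolar cycloaddition of nitrous oxide to an alkene; these reactions all pair nitrous oxide with N-allylmaleimide, or a monosubstituted or 1,1-disubstituted alkene; the card takes, of each reaction, the path that bonds the substituted carbon of the alkene to the oxygen end of the dipole. All energies here are electronic, at ωB97M-V/def2-TZVP//B3LYP-D3(BJ)/def2-SVP in the gas phase, and a barrier is measured from the separated molecules. From 27.0 kcal/mol to 28.4 kcal/mol run the middle eight tenths of the card's barriers; the median of all is 27.8 kcal/mol. With each member left out in turn, the median of the others misses its barrier by 0.6 kcal/mol on the mean and comes within two kcal/mol for 97% of them. The card's estimate for this reaction, made without it, comes to 27.8 kcal/mol. This reaction's own calculation finds a barrier of 28.0 kcal/mol. This barrier lies inside the span in which eight of ten of the card's barriers lie. By 0.2 kcal/mol the estimate is too low: a miss smaller than the card's mean error, 0.6 kcal/mol. At the saddle point, O1-C8 measures 2.11 Å to 2.23 Å in eight of ten of the card's reactions, 2.13 Å by the card's estimate and 2.11 Å in the calculation; N5-C7 measures 1.91 Å to 2.01 Å in eight of ten of the card's reactions, 1.97 Å by the card's estimate and 2.01 Å in the calculation.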